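Which groups sit on or next to the reacting atoms in `c1ccc([C@H:7]2[CH:4]=[CH:8][CH:1]=[CH:3]2)nc1>>c1ccc([C:7]2=[CH:4][CH:8]=[CH:1][CH2:3]2)nc1`? C7 bears H7 and a pyridine ring, joined through the pyridine carbon next to the nitrogen. C3, a ring neighbour of C7, bears one hydrogen and no other group.

The step drawn here, read from left to right, is a [1,5]-sigmatropic hydrogen shift.

What is the reactant? It is a cyclopentadiene, a five-membered ring of carbon atoms, with a pyridine ring as its substituent. Going round the ring, the atoms run C7, C4, C8, C1, C3, and C3 is bonded back to C7. The two double bonds of the ring are C4-C8 and C1-C3, and C8-C1 is the single bond between them. C7 is the one saturated ring carbon, with single bonds to H7, to the pyridine ring, to C3 and to C4. Read from C7 in either direction the ring is the same, so C3 and C4 are equivalent neighbours of C7 as drawn. The reaction as drawn takes C3. Neither structure carries a formal charge.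

Which bonds change? H7-C7 breaks and H7-C3 forms. Within the ring, C7-C4 rises to a double bond and C8-C1 rises to a double bond, while C4-C8 drops to a single bond and C1-C3 drops to a single bond. The ring keeps its five carbons, and no bond between two of them forms or breaks. No atom of the pyridine ring carries a label.

What is new in the product? It is an isomer of the reactant and again a cyclopentadiene. C7 now bears the pyridine ring and no hydrogen, and C3 is the saturated ring carbon, with the former H7 beside its own hydrogen.

Counted from the reactant at its lowest located minimum; in this class one molecule passes through the saddle point; all at B3LYP-D3(BJ)/def2-SVP, geometries and harmonic frequencies too, as an ideal gas at 298.15 K and 1 atm. From electronic to Gibbs free energy a barrier adds three changes: zero-point energy, thermal enthalpy, and entropy times minus the temperature. 21.1 kcal/mol in electronic energy, 19.5 kcal/mol in free energy: a correction of -1.6 kcal/mol. 610 reactions of the class are counted: their median correction is -1.9 kcal/mol, and four of five run from -2.9 kcal/mol to -1.1 kcal/mol; here it lies inside that range. What to try on a further reaction of the class: take off 1.9 kcal/mol, allow a margin of 1.0 kcal/mol; at least four cases in five stayed inside that. Here: 21.1 kcal/mol less 1.9 kcal/mol leaves 19.2 kcal/mol, against 19.5 kcal/mol computed: 0.3 kcal/mol apart, inside the margin.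

How often such an estimate holds was counted on some computed cases of the class; for further cases it may hold less often.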